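Student: When this acid meets this carbodiimide, which bonds change, and in what order?

Tutor: Let us read the drawing: `CN=[C:9]=[N:8]C.Fc1ccc([C:2](=[O:1])[OH:5])cc1>>C/N=[C:9](/[NH:8]C)[O:1][C:2](c1ccc(F)cc1)=[O:5]`. In `CN=[C:9]=[N:8]C` the central carbon C9 carries two double bonds to nitrogen, one of them to N8, and each nitrogen bears a methyl group. In `Fc1ccc([C:2](=[O:1])[OH:5])cc1` the carbon C2 carries the doubly bonded O1, the hydroxyl oxygen O5 with its hydrogen H5, and a fluorinated benzene ring. Compare the two sides of the arrow. N8-H5 and C9-O1 form as new bonds, and O5-H5 breaks. O1-C2 drops to a single bond, C2-O5 rises to a double bond, and N8-C9 drops to a single bond. As drawn, from left to right, this step is an addition of a carboxylic acid to a carbodiimide over a ring of six, giving the O-acylisourea.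

Before any calculation, here is what a forecaster made of these structures. The forecaster pictured a cyclic arrangement in which O1 would attack C9 while H5 would migrate from O5 to N8. The forecaster concluded that all three bond changes would belong to one concerted event, so the path should have a single stage. It judged the barrier by the cost of a proton relay joined to heavy-atom bond formation. The forecaster argued that the acidity of the acid would free H5 from O5 ahead of its binding to N8, so O5-H5 should change earliest. It reasoned that balanced bond making and breaking would put the transition state midway between the two ends.

Now we follow the path, and two conventions come along. Barriers are counted from the complex of the two partners; unless something else is named they are given in electronic energy, in the gas phase, at B3LYP-D3(BJ)/def2-SVP. The charges are IAO charges and the bond orders are of Wiberg's kind, in the IAO basis.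

Start with the atoms H5, O1 and C9: 1% into the stretch of the path in which the bonds change, the electronic energy at B3LYP-D3(BJ)/def2-SVP in the gas phase stands at 4.9 kcal/mol above the complex of the two partners; N8-H5 is 1.64 Å long (bond order 0.18), C9-O1 is 2.45 Å long (0.03), O5-H5 is 1.02 Å long (0.67).

Where does the transition state lie? The transition state comes at 32% of the stretch of the path in which the bonds change.

And how do N8-H5, C9-O1 and O5-H5 stand at that point? 32% into the stretch of the path in which the bonds change, the electronic energy at B3LYP-D3(BJ)/def2-SVP in the gas phase stands at 14.5 kcal/mol above the complex of the two partners; N8-H5 is 1.15 Å long (bond order 0.58), C9-O1 is 2.11 Å long (0.22), O5-H5 is 1.37 Å long (0.29).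

The climb to the transition state is a 16.1 kcal/mol barrier in electronic energy above the complex of the two partners at ωB97M-V/def2-TZVP//B3LYP-D3(BJ)/def2-SVP in the gas phase, and next to it stands a 14.5 kcal/mol barrier in electronic energy above the complex of the two partners at B3LYP-D3(BJ)/def2-SVP in the gas phase. The blind forecast of 21.0 kcal/mol for the barrier in electronic energy above the complex of the two partners at B3LYP-D3(BJ)/def2-SVP in the gas phase came out 6.5 kcal/mol too high. As for its place on the way, the blind forecast that the transition state would be central holds: the three forming and breaking bonds have made 50% of their change in bond order at the transition state, on average: by that measure (under 40% early, over 60% late) it is central; where it lies on the way, in per cent of the stretch, is another measure.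

In what sequence do N8-H5, C9-O1 and O5-H5 change? Along the path N8-H5 changes before C9-O1. The blind forecast that O5-H5 would change before N8-H5 along the path does not hold: along the path O5-H5 and N8-H5 change together. Regarding the shape of the path, the forecast that the path would run in one stage holds: along the path the bonds change in one stage.

Now turn again to C9-O1 and O5-H5: 76% into the stretch of the path in which the bonds change, the electronic energy at B3LYP-D3(BJ)/def2-SVP in the gas phase stands at 4.1 kcal/mol above the complex of the two partners; N8-H5 is 1.02 Å long (bond order 0.80), C9-O1 is 1.53 Å long (0.79), O5-H5 is 1.67 Å long (0.09).

The point at 76% of that stretch is not the path's end: its energy stands 10.5 kcal/mol above the minimum at the product end of the path. For the step the calculation finds a -6.4 kcal/mol reaction energy in electronic energy between the minima at the two ends of the path at B3LYP-D3(BJ)/def2-SVP in the gas phase.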